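Question: how does the cyano group of `CC[C:3](=O)[C:1]#[N:9]` turn round to give `[C-]#[N+]C(=O)CC`, and how high is the barrier to that turn?

Start with what the drawn structures show. C3 is a carbonyl carbon. It carries a doubly bonded oxygen, an ethyl group and the cyano carbon C1, which is triply bonded to N9. In the product the same carbonyl carbon holds N9, which now bears a formal positive charge, while C1 sits at the free end with a formal negative charge. Two bonds at C3 are therefore exchanged: C3-C1 breaks and C3-N9 forms. C3, C1 and N9 make up a ring of three atoms at the transition state.

What would one expect from the structures alone? The forecaster pictured the cyano unit pivoting on C3, with the carbonyl oxygen expected to support a partly cationic acyl fragment. The forecaster reasoned that in a pivot neither bond could finish while the other had yet to start, so the path should show no plateau and run in a single stage. It reasoned that the carbon-carbon bond would have to stretch until nitrogen could come within bonding reach, so the breaking bond should change ahead of the forming one. The forecaster judged the charged product to be the poorer isomer, and on that ground the saddle point was expected to be late. For the height of the barrier the forecaster thought of a shift of cyanide across a carbonyl carbon in a gas-phase triangle with some charge separation.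

Two conventions are needed for the walk along the path. For the energies, barriers are counted from the minimum at the reactant end of the path; unless something else is named they are given in electronic energy, in the gas phase, at B3LYP-D3(BJ)/def2-SVP. For the bonds, by bond order is meant the Wiberg bond order in the IAO basis.

Look at the reactant end, where the question is how the two distances from C3 stand: at 1% of the stretch of the path in which the bonds change the energy at B3LYP-D3(BJ)/def2-SVP is 21.8 kcal/mol, with C3-N9 at 2.29 Å (bond order 0.05), C3-C1 at 1.53 Å (0.91).

Next, look at the top of the profile and again at the two contacts of C3 with the cyano unit: at 45% of that stretch the energy is 44.4 kcal/mol, with C3-N9 at 1.92 Å (bond order 0.34), C3-C1 at 1.91 Å (0.40). This is the saddle point itself, and the transition state lies at 45% of the stretch of the path in which the bonds change. On its position, the blind forecast that the transition state would be late does not hold: the saddle point is central.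

Do the two bonds change one by one? At this level C3-C1 reaches half of its change at 38% of the stretch of the path in which the bonds change, and C3-N9 reaches half of its change at 58% of that stretch. On the sequence, the blind forecast that C3-C1 would change before C3-N9 along the path has the numbers leaning in its favour: they put C3-C1 ahead, though not by enough on every measure for a firm call. On the form of the profile, the forecast that the path would run in one stage holds: the path runs in one stage.

How high is the climb? The path's own level gives a barrier of 44.4 kcal/mol in electronic energy above the minimum at the reactant end of the path at B3LYP-D3(BJ)/def2-SVP in the gas phase, and a single-point refinement on the same geometries gives a barrier of 39.3 kcal/mol in electronic energy above the minimum at the reactant end of the path at ωB97M-V/def2-TZVP//B3LYP-D3(BJ)/def2-SVP in the gas phase. On the height, the blind forecast of 40.0 kcal/mol for the barrier in electronic energy above the minimum at the reactant end of the path at B3LYP-D3(BJ)/def2-SVP in the gas phase came out 4.4 kcal/mol too low.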